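I keep finding several barriers quoted for one saddle point, so which one is the barrier of this step?

Let us start from the drawing: `CC(C)[N+:4]([BH-:7](C)C)=[CH2:3]>>CC(C)[N:4]([B:7](C)C)[CH3:3]`. On the left, N4 carries an isopropyl group, the methylene end C3 joined to it by a double bond, and B7. B7 carries two methyl groups and the hydrogen H7. N4 has a formal plus charge and B7 a formal minus charge. On the right, the formal charges are gone, C3 has become a methyl group on N4, and B7 still holds its two methyl groups and N4. H7 has moved: H7-C3 forms, B7-H7 breaks, and C3-N4 drops to a single bond. The step drawn here, read from left to right, is a hydride shift from boron to carbon in the Lewis adduct of a borane and an imine. The step starts from the Lewis adduct of the borane and the imine, and the B-N bond stays; the saddle point and the path are computed here for that adduct alone, in the gas phase.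

That leaves three open questions. How high is the saddle point between these two ends? In which kind of energy is that height told? From which zero is it counted? Your several numbers can all be right: each one counts something of its own. So let us take them in turn, with the plainest kind of energy at the head of the line.

One convention comes before any figure: what follows is electronic energy at ωB97M-V/def2-TZVP on geometries from B3LYP-D3(BJ)/def2-SVP in the gas phase, with each barrier counted from the reactant at its lowest located minimum, wherever nothing else is named. On that footing the step carries a barrier of 28.4 kcal/mol in electronic energy above the reactant at its lowest located minimum at ωB97M-V/def2-TZVP//B3LYP-D3(BJ)/def2-SVP in the gas phase.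

Now we walk along the kinds of energy. The next entry is a barrier of 27.0 kcal/mol in electronic energy with zero-point energy above the reactant at its lowest located minimum at ωB97M-V/def2-TZVP//B3LYP-D3(BJ)/def2-SVP in the gas phase. Beside it stands a barrier of 26.8 kcal/mol in enthalpy above the reactant at its lowest located minimum at ωB97M-V/def2-TZVP//B3LYP-D3(BJ)/def2-SVP in the gas phase.

The free energy of activation is the free-energy difference between the transition state and the reactant, the quantity that enters a rate expression. For this step the calculation has a barrier of 27.6 kcal/mol in free energy (harmonic, 1 atm) above the reactant at its lowest located minimum at ωB97M-V/def2-TZVP//B3LYP-D3(BJ)/def2-SVP in the gas phase. At the lighter level of the geometries, the barrier, counted from the reactant at its lowest located minimum, moves by 0.8 kcal/mol when free energy (harmonic, 1 atm) takes the place of electronic energy at B3LYP-D3(BJ)/def2-SVP in the gas phase: the two values count as about the same.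

What happens when the low modes get a treatment of their own? The answer is a barrier of 27.2 kcal/mol in free energy (low modes after Grimme, 1 atm) above the reactant at its lowest located minimum at ωB97M-V/def2-TZVP//B3LYP-D3(BJ)/def2-SVP in the gas phase. And what of the standard state? The pair at the other standard state consists of a barrier of 27.6 kcal/mol in free energy (harmonic, 1 M) above the reactant at its lowest located minimum at ωB97M-V/def2-TZVP//B3LYP-D3(BJ)/def2-SVP in the gas phase and a barrier of 27.2 kcal/mol in free energy (low modes after Grimme, 1 M) above the reactant at its lowest located minimum at ωB97M-V/def2-TZVP//B3LYP-D3(BJ)/def2-SVP in the gas phase.

From where is all this counted? Every figure so far shares the zero named at the start. The path of the step has a starting point of its own, and from that point the saddle point lies at a barrier of 28.0 kcal/mol in electronic energy above the minimum at the reactant end of the path at ωB97M-V/def2-TZVP//B3LYP-D3(BJ)/def2-SVP in the gas phase.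

Where does the step lead, then? The step shows a reaction energy of -34.2 kcal/mol in electronic energy between the minima at the two ends of the path at B3LYP-D3(BJ)/def2-SVP in the gas phase. It also shows a reaction energy of -34.2 kcal/mol in electronic energy between the minima at the two ends of the path at ωB97M-V/def2-TZVP//B3LYP-D3(BJ)/def2-SVP in the gas phase.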